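`NC(c1[n:6][n:8]([c:1](c1)[CH3:5])-[c:9]1[cH:4]c(cc[c:2]1[F:3])-c1c(cccc1)OC(F)(F)F)=O`

The rings first: a pyrazole hangs by its nitrogen N8 from C9 of a benzene ring, and that benzene ring carries a further benzene ring on the carbon bonded to C4. Here is the whole molecule: `NC(c1[n:6][n:8]([c:1](c1)[CH3:5])-[c:9]1[cH:4]c(cc[c:2]1[F:3])-c1c(cccc1)OC(F)(F)F)=O`. The outer benzene ring holds a trifluoromethoxy group beside its link, and the pyrazole holds a carboxamide on the carbon bonded to N6. The source of both geometries and energies is the neural network potential OrbMol v2. For this note, keep your eye on the single bond N8-C9, about which the pyrazole swings against the central benzene ring while the outer ring and the carboxamide ride along at a distance. The step is a biaryl-type turn through the plane. Of the four atoms beside the axis, C2 bears a fluorine, C4 bears a hydrogen, C1 bears a methyl group and N6 is bare. Going through the plane brings C1 past C4 and N6 past C2.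

The drawing leaves several things open, and I put them to you as questions. How far out of one plane do the two rings sit at the start, and how far at the end? Which pair of atoms comes nearest during the passage, and how tight does the fluorine side get? Does the bond on the axis stretch, or the angle at C9 open? What does the passage cost, and where does it end?

Take the shape first, with the drawing beside you. The angle between the two ring planes is about 65° before the turn, 2° at the saddle point and about 70° after the turn. The dihedral angle C1-N8-C9-C2 measures -179° at the transition state. Where C1 passes C4, the nearest approach is H5···H4 at 2.01 Å. Where N6 passes C2, N6···F3 closes to 2.56 Å at the saddle point. N8-C9 stays at 1.42 Å throughout. The angle N8-C9-C4 keeps the value 121° from start to end.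

Now the energies, starting with where they come from. The potential was fitted to ωB97M-V with def2-TZVPD. All the figures below sit on one footing. Barriers start from the first minimum, as gas-phase electronic energy, unless noted. The passage costs a 7.4 kcal/mol barrier in electronic energy and a barrier of 9.0 kcal/mol in free energy at 298 K, low modes after Grimme. The path was followed from a single starting conformer. The step ends 1.1 kcal/mol above its start in electronic energy. That leaves 6.3 kcal/mol in electronic energy for the reverse step. The free energy of the step at 298 K comes to 0.8 kcal/mol. One limit belongs in your notes. Only this passage was computed, not the one that brings C1 past C2.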